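I start with what is drawn. One partner is `C[C:5]1([OH:2])C(O)[CH2:4]1`, a three-membered carbon ring. C5 carries a methyl group and the hydroxyl group O2-H2. C4 is a methylene corner of that ring. The third ring carbon holds another hydroxyl group, which takes no part. The other partner is `N[CH:3]=[O:1]`. Its carbon C3 bears an amino group and the carbonyl oxygen O1.

Now the product, `C[C:5](C(O)[CH2:4][CH:3](N)[OH:1])=[O:2]`. I go through the bonds one by one. C3-C4 forms. C4-C5 breaks, so the small ring opens. O2-H2 breaks and O1-H2 forms, which moves the hydrogen from one oxygen to the other. C5-O2 rises to a double bond. C3-O1 drops to a single bond. I count the reacting atoms: O1, C3, C4, C5, O2, H2. At the saddle point they form a ring of six atoms.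

How high is the climb to that saddle point? How much does the number move when the level changes while the structures stay as they are? I fix the convention: energies are given in electronic energy at B3LYP-D3(BJ)/def2-SVP in the gas phase, unless something else is named, and a barrier is counted from the separated molecules.

I take the geometry's own level as the reference. There the calculation gives a barrier of 25.2 kcal/mol in electronic energy above the separated molecules at B3LYP-D3(BJ)/def2-SVP in the gas phase.

Next level, same structures. The calculation gives a barrier of 31.9 kcal/mol in electronic energy above the separated molecules at M06-2X/def2-TZVP//B3LYP-D3(BJ)/def2-SVP in the gas phase. What is the shift against the reference? Going from B3LYP-D3(BJ)/def2-SVP to M06-2X/def2-TZVP//B3LYP-D3(BJ)/def2-SVP, in electronic energy in the gas phase, raises the barrier, counted from the separated molecules, by 6.7 kcal/mol.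

One level remains. For it the calculation gives a barrier of 32.3 kcal/mol in electronic energy above the separated molecules at ωB97M-V/def2-TZVP//B3LYP-D3(BJ)/def2-SVP in the gas phase. As for its shift, going from B3LYP-D3(BJ)/def2-SVP to ωB97M-V/def2-TZVP//B3LYP-D3(BJ)/def2-SVP, in electronic energy in the gas phase, raises the barrier, counted from the separated molecules, by 7.1 kcal/mol.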